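Which bonds change in `c1ccc(C/[CH:9]=[CH:1]/[CH2:2][B:7]2OCCO2)cc1>>c1ccc(C[C@@H:9]([CH:1]=[CH2:2])[B:7]2OCCO2)cc1`, and what does its barrier say about a next step of the same kind?

B7-C9 has to form, and B7-C2 has to break. The step drawn here, read from left to right, is a 1,3-borotropic shift of an allylboron compound.

Take the left-hand molecule first. Its chain starts at a phenyl ring, passes through an unlabelled methylene carbon to C9, continues through C1 to C2, and ends at boron. C9 and C1 share the double bond, which is drawn trans, and each of them bears one hydrogen. C9 also carries the benzyl group, which is the unlabelled methylene carbon with the phenyl ring on it. C2 is a methylene carbon bonded to C1 and to B7. B7 is the boron atom of a five-membered ring made of boron, two oxygens and two carbons. Both oxygens stand on boron, and the two carbons bridge the oxygens. Boron has three bonds, and the structure carries no formal charge.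

C2, C1 and C9 form the three-carbon allyl unit. Boron stands on the C2 end of it, and B7 and C9 share no bond in this molecule. In the same step, C2-C1 rises to a double bond and C1-C9 drops to a single bond. No bond in the boron ring or the phenyl ring changes.

The product has the new B7-C9 bond and a terminal double bond, with C2 now a methylene end. C9 bears boron, hydrogen, the benzyl group and C1, and it is drawn as a stereocentre of one configuration.

Counted from the reactant at its lowest located minimum: electronic energies, gas phase, geometries from B3LYP-D3(BJ)/def2-SVP throughout. Between B3LYP/def2-SVP and B3LYP-D3(BJ)/def2-SVP this step's barrier moves by -2.3 kcal/mol: from 42.8 kcal/mol to 40.5 kcal/mol. Its class, 49 steps computed alike, has a median of -2.5 kcal/mol for that change, with eight of ten from -3.0 kcal/mol to -1.6 kcal/mol: this step lies inside that span. In eight of ten or more of these steps the class's median, added to the barrier at B3LYP/def2-SVP, gave the barrier at B3LYP-D3(BJ)/def2-SVP to within 0.9 kcal/mol: on a next step of the class computed alike allow for that much. For this step too the sum came within the allowance: 40.3 kcal/mol, 0.2 kcal/mol from its barrier at B3LYP-D3(BJ)/def2-SVP; without the median added the miss is 2.3 kcal/mol; this step is one of the 49 steps counted.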